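`C[S:6][O:8][CH2:5][C:2]#[C:4]c1ccco1`

The ring in which the bonds change holds five atoms, S6, O8, C5, C2 and C4, in the reaction `C[S:6][O:8][CH2:5][C:2]#[C:4]c1ccco1>>C[S@@:6](=[O:8])[C:4](c1ccco1)=[C:2]=[CH2:5]`. In the reactant these five atoms form an open chain. S6 carries the methyl group and is joined to O8, O8 is joined to the methylene carbon C5, C5 is joined to C2, and C2 is tied by a triple bond to C4, which bears the furan ring. The two ends of this chain are S6 and C4, so a ring closes when they meet. C4-S6 forms and C5-O8 breaks. The remaining links of the ring are rewritten in the same step: C2-C5 rises to a double bond, O8-S6 rises to a double bond, and the triple bond C4-C2 becomes a double bond. In the product, C4 therefore carries sulfur and the furan ring and heads a chain of two double bonds that ends at the methylene carbon C5.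

The step drawn here, read from left to right, is a [2,3]-sigmatropic rearrangement of a propargylic sulfenate to an allenyl sulfoxide.

How high is the saddle point between these two structures? Is that height a single number, or does it depend on the kind of energy, the level and the medium? And where does the path end relative to its start?

A convention comes first: the level is ωB97M-V/def2-TZVP//B3LYP-D3(BJ)/def2-SVP in the gas phase and the energies are given in electronic energy, unless something else is named; a barrier is counted from the minimum at the reactant end of the path. For this step the calculation finds a 21.2 kcal/mol barrier in electronic energy above the minimum at the reactant end of the path at ωB97M-V/def2-TZVP//B3LYP-D3(BJ)/def2-SVP in the gas phase.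

Now the kind of energy. Zero-point energy is the next term, and with it the step has a 19.6 kcal/mol barrier in electronic energy with zero-point energy above the minimum at the reactant end of the path at ωB97M-V/def2-TZVP//B3LYP-D3(BJ)/def2-SVP in the gas phase. Going from electronic energy to electronic energy with zero-point energy at B3LYP-D3(BJ)/def2-SVP in the gas phase lowers the barrier, counted from the minimum at the reactant end of the path, by 1.6 kcal/mol. Enthalpy comes next, with a 19.2 kcal/mol barrier in enthalpy above the minimum at the reactant end of the path at ωB97M-V/def2-TZVP//B3LYP-D3(BJ)/def2-SVP in the gas phase. Going from electronic energy to enthalpy at B3LYP-D3(BJ)/def2-SVP in the gas phase lowers the barrier, counted from the minimum at the reactant end of the path, by 2.0 kcal/mol. The harmonic treatment of free energy gives a 21.1 kcal/mol barrier in free energy (harmonic, 1 atm) above the minimum at the reactant end of the path at ωB97M-V/def2-TZVP//B3LYP-D3(BJ)/def2-SVP in the gas phase. Going from electronic energy to free energy (harmonic, 1 atm) at B3LYP-D3(BJ)/def2-SVP in the gas phase moves the barrier, counted from the minimum at the reactant end of the path, by 0.1 kcal/mol, which counts as about the same. Treating the low modes after Grimme gives a 20.3 kcal/mol barrier in free energy (low modes after Grimme, 1 atm) above the minimum at the reactant end of the path at ωB97M-V/def2-TZVP//B3LYP-D3(BJ)/def2-SVP in the gas phase. Going from electronic energy to free energy (low modes after Grimme, 1 atm) at B3LYP-D3(BJ)/def2-SVP in the gas phase moves the barrier, counted from the minimum at the reactant end of the path, by 0.9 kcal/mol, which counts as about the same. A standard state is the fixed concentration to which the free energy of a dissolved species is referred. The molar standard state comes with a 21.1 kcal/mol barrier in free energy (harmonic, 1 M) above the minimum at the reactant end of the path at ωB97M-V/def2-TZVP//B3LYP-D3(BJ)/def2-SVP in the gas phase and with a 20.3 kcal/mol barrier in free energy (low modes after Grimme, 1 M) above the minimum at the reactant end of the path at ωB97M-V/def2-TZVP//B3LYP-D3(BJ)/def2-SVP in the gas phase.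

What height do other levels assign to the same structures? Keeping the structures of the saddle point and of the minima on both sides as B3LYP-D3(BJ)/def2-SVP gave them, the barrier in electronic energy above the minimum at the reactant end of the path in the gas phase is 21.2 kcal/mol at B3LYP-D3(BJ)/def2-SVP, 25.7 kcal/mol at M06-2X/6-311+G(d,p), 21.3 kcal/mol at PBE0-D3(BJ)/def2-SVP and 21.2 kcal/mol at ωB97M-V/def2-TZVP. Set against B3LYP-D3(BJ)/def2-SVP, M06-2X/6-311+G(d,p)//B3LYP-D3(BJ)/def2-SVP raises the barrier, counted from the minimum at the reactant end of the path, by 4.5 kcal/mol, both in electronic energy in the gas phase. Set against B3LYP-D3(BJ)/def2-SVP, PBE0-D3(BJ)/def2-SVP//B3LYP-D3(BJ)/def2-SVP moves the barrier, counted from the minimum at the reactant end of the path, by 0.1 kcal/mol, which counts as about the same, both in electronic energy in the gas phase.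

What does a surrounding continuum do to the height? Two solvents were treated, each with two models. Going from the gas phase to a conductor-like polarizable continuum model of acetonitrile at B3LYP-D3(BJ)/def2-SVP, in electronic energy, moves the barrier, counted from the minimum at the reactant end of the path, by 0.1 kcal/mol, which counts as about the same. Going from the gas phase to the SMD (solvation model based on density) continuum model of acetonitrile at B3LYP-D3(BJ)/def2-SVP, in electronic energy, moves the barrier, counted from the minimum at the reactant end of the path, by 0.3 kcal/mol, which counts as about the same. The second solvent comes next. Going from the gas phase to a conductor-like polarizable continuum model of toluene at B3LYP-D3(BJ)/def2-SVP, in electronic energy, moves the barrier, counted from the minimum at the reactant end of the path, by 0.1 kcal/mol, which counts as about the same. Going from the gas phase to the SMD (solvation model based on density) continuum model of toluene at B3LYP-D3(BJ)/def2-SVP, in electronic energy, moves the barrier, counted from the minimum at the reactant end of the path, by 0.5 kcal/mol, which counts as about the same.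

The path then reaches the product minimum. The step closes with a 7.5 kcal/mol reaction energy in electronic energy between the minima at the two ends of the path at B3LYP-D3(BJ)/def2-SVP in the gas phase. It also closes with a -1.9 kcal/mol reaction energy in electronic energy between the minima at the two ends of the path at ωB97M-V/def2-TZVP//B3LYP-D3(BJ)/def2-SVP in the gas phase.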